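What do people mean by "the barrier" of a step, when one saddle point seems to carry several numbers?

Let us take one case and begin with the drawing: `O=[C:6]=[C:3](Cl)Cl.C[C:4]#[C:7]C(F)(F)F>>C[C:4]1=[C:7](C(F)(F)F)[C:3](Cl)(Cl)[C:6]1=O`. Two chlorine atoms sit on C3, and the oxygen sits on its neighbour C6. In the other molecule, a methyl group sits on C4 and a trifluoromethyl group on C7. Each of these groups stays on its carbon in the product. The new bonds are C3-C7 and C6-C4. C3-C6 drops to a single bond. C4-C7, drawn triple on the left, is drawn double on the right. The right-hand molecule has a four-membered ring.

As drawn, from left to right, this step is a [2+2] cycloaddition of a ketene with an alkyne to a cyclobutenone.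

Now your question can be put in parts. How high is the saddle point on this path? Does that height stay the same when the kind of energy changes? What happens to it when the same geometries go to another level of theory? And where does the step end? Every barrier below belongs to one and the same saddle point; only the manner of counting differs.

What follows is electronic energy at ωB97M-V/def2-TZVP on geometries from B3LYP-D3(BJ)/def2-SVP in the gas phase, with each barrier counted from the separated molecules, wherever nothing else is named. Our starting value for this step is a 23.7 kcal/mol barrier at ωB97M-V/def2-TZVP//B3LYP-D3(BJ)/def2-SVP in the gas phase, in electronic energy, above the separated molecules.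

Let us walk from the bare electronic energy through the other kinds. Zero-point energy comes next, with a 23.8 kcal/mol barrier at ωB97M-V/def2-TZVP//B3LYP-D3(BJ)/def2-SVP in the gas phase, in electronic energy with zero-point energy, above the separated molecules. The barrier, counted from the separated molecules, moves by 0.1 kcal/mol when electronic energy with zero-point energy takes the place of electronic energy at B3LYP-D3(BJ)/def2-SVP in the gas phase: the two values count as about the same. Enthalpy is the following kind, and the step shows a 23.5 kcal/mol barrier at ωB97M-V/def2-TZVP//B3LYP-D3(BJ)/def2-SVP in the gas phase, in enthalpy, above the separated molecules. The barrier, counted from the separated molecules, moves by 0.2 kcal/mol when enthalpy takes the place of electronic energy at B3LYP-D3(BJ)/def2-SVP in the gas phase: the two values count as about the same.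

Free energy is the next stop, where the calculation arrives at a 35.5 kcal/mol barrier at ωB97M-V/def2-TZVP//B3LYP-D3(BJ)/def2-SVP in the gas phase, in free energy (harmonic, 1 atm), above the separated molecules. The barrier, counted from the separated molecules, rises by 11.8 kcal/mol when free energy (harmonic, 1 atm) takes the place of electronic energy at B3LYP-D3(BJ)/def2-SVP in the gas phase. Then there is the treatment of the low modes, and here the saddle point stands at a 36.7 kcal/mol barrier at ωB97M-V/def2-TZVP//B3LYP-D3(BJ)/def2-SVP in the gas phase, in free energy (low modes after Grimme, 1 atm), above the separated molecules. The barrier, counted from the separated molecules, rises by 13.0 kcal/mol when free energy (low modes after Grimme, 1 atm) takes the place of electronic energy at B3LYP-D3(BJ)/def2-SVP in the gas phase.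

One choice remains on this ladder. For dissolved species, the standard state of a free energy is the reference concentration at which each of them is counted. Moving to that footing, the step has a 33.7 kcal/mol barrier at ωB97M-V/def2-TZVP//B3LYP-D3(BJ)/def2-SVP in the gas phase, in free energy (harmonic, 1 M), above the separated molecules. The barrier, counted from the separated molecules, rises by 10.0 kcal/mol when free energy (harmonic, 1 M) takes the place of electronic energy at B3LYP-D3(BJ)/def2-SVP in the gas phase. With both choices made, the calculation arrives at a 34.8 kcal/mol barrier at ωB97M-V/def2-TZVP//B3LYP-D3(BJ)/def2-SVP in the gas phase, in free energy (low modes after Grimme, 1 M), above the separated molecules. The barrier, counted from the separated molecules, rises by 11.1 kcal/mol when free energy (low modes after Grimme, 1 M) takes the place of electronic energy at B3LYP-D3(BJ)/def2-SVP in the gas phase.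

Now keep the saddle point and the minima as they are, and change only the level of theory. The barrier in electronic energy above the separated molecules in the gas phase, always with the saddle point and the minima on both sides as optimised at B3LYP-D3(BJ)/def2-SVP, comes to 16.5 kcal/mol at B3LYP-D3(BJ)/def2-SVP, 19.9 kcal/mol at B3LYP-D3(BJ)/def2-TZVP, 20.7 kcal/mol at M06-2X/6-31G(d), 24.5 kcal/mol at M06-2X/def2-TZVP and 23.7 kcal/mol at ωB97M-V/def2-TZVP. Each of these can also be read as a step away from the level of the geometries. Taking the larger basis with the same functional, going from B3LYP-D3(BJ)/def2-SVP to B3LYP-D3(BJ)/def2-TZVP//B3LYP-D3(BJ)/def2-SVP, in electronic energy in the gas phase, raises the barrier, counted from the separated molecules, by 3.4 kcal/mol. Turning to the other functional, going from B3LYP-D3(BJ)/def2-SVP to M06-2X/6-31G(d)//B3LYP-D3(BJ)/def2-SVP, in electronic energy in the gas phase, raises the barrier, counted from the separated molecules, by 4.2 kcal/mol. With that functional and the triple-zeta basis, going from B3LYP-D3(BJ)/def2-SVP to M06-2X/def2-TZVP//B3LYP-D3(BJ)/def2-SVP, in electronic energy in the gas phase, raises the barrier, counted from the separated molecules, by 8.0 kcal/mol.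

That leaves the end of the path. The path ends with a -51.5 kcal/mol reaction energy at B3LYP-D3(BJ)/def2-SVP in the gas phase, in electronic energy, between the minima at the two ends of the path. The step shows a -51.5 kcal/mol reaction energy at ωB97M-V/def2-TZVP//B3LYP-D3(BJ)/def2-SVP in the gas phase, in electronic energy, between the minima at the two ends of the path.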